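Let us begin with what the forecaster can see: the drawn structures, the bonds that change, the level and the medium. It has no length, no charge and no energy from the calculation. We put the same drawing on the board: `C[C:7](C)=[S+:5][O-:8].FC(F)[C:1]#[CH:4]>>C[C:7]1(C)[S:5][O:8][CH:4]=[C:1]1C(F)F`.

As drawn, from left to right, this step is a 1,3-dipolar cycloaddition of a sulfine (a thiocarbonyl oxide) to an alkyne.

Partner A is `C[C:7](C)=[S+:5][O-:8]`, which bears S5, C7 and O8, and partner B is `[CH:4]#[C:1]C(F)F`, which bears C1 and C4.

Now we read the drawing. C7 carries two methyl groups and a double bond to S5. S5 carries a formal positive charge, and O8 a formal negative one. In partner B, C1 carries the difluoromethyl group, while C4 is the terminal carbon with its hydrogen. C7-C1 forms and O8-C4 forms in the same step, and C7-S5 drops to a single bond. The drawn product has C1-C4 as a double bond. Its ring has five members: C7, S5, O8, C4 and C1.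

Here is the reasoning we want to test. The forecaster reasoned that the two methyl groups on C7 and the difluoromethyl group on C1 would hold the C7-C1 distance long at the transition state. It reasoned that the difluoromethyl group would polarize the alkyne and make C4 the more electrophilic end. It expected O8 to act as a good nucleophilic end and the O8-C4 distance to be the shorter of the two. The forecaster argued that the groups on C7 and C1 would raise the barrier. It reasoned that the alkyne would have to bend away from linear and that a sulfine should be a dipole of limited reactivity. From this it guessed a definite height for the barrier. The forecaster concluded that the bending alkyne and a ring still open would make the transition state central.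

Now we turn to the calculation and walk along its path. The path has a single stage.

We take the new bonds one at a time. For the forming carbon-carbon bond, the calculation has C7-C1 at 1.52 Å at the product end of the path and C7-C1 at 2.41 Å at the transition state. The forecast of 2.32 Å for C7-C1 came out 0.09 Å too short, which counts as a hit.

The carbon-oxygen bond that closes the ring appears as O8-C4 at 1.35 Å at the product end of the path and O8-C4 at 1.98 Å at the transition state. The forecast of 2.08 Å for O8-C4 came out 0.10 Å too long, which counts as a hit.

How far have the bonds come? We need one convention on the board: by bond order is meant the Wiberg bond order in the IAO basis, by charge the IAO charge, at B3LYP-D3(BJ)/def2-SVP. The two new bonds appear as C7-C1 with a bond order of 0.26 at the transition state and O8-C4 with a bond order of 0.38. Among the bonds already present, the computed structure has C7-S5 with a bond order of 1.35, C1-C4 with a bond order of 2.45 and S5-O8 with a bond order of 1.11. C7-C1 has covered 27% of the way to its product bond order, and O8-C4 has covered 33% of the way to its product bond order. The two forming bonds have made 30% of their change in bond order on average, and the calculation adds a synchronicity of 0.89 at the transition state. The blind forecast that the transition state would be central does not hold: the transition state is early.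

What about the electrons? Partner A has given up 0.08 e of charge at the transition state, and partner B has taken up 0.08 e of charge at the transition state. On the terminal carbon of the alkyne we can set C4 with a charge of -0.15 e at the reactant end of the path beside C4 with a charge of -0.07 e at the transition state. On the other alkyne carbon we can set C1 with a charge of -0.09 e at the reactant end of the path beside C1 with a charge of -0.17 e at the transition state. Partner A brings the HOMO of partner A at -6.4 eV at B3LYP-D3(BJ)/def2-SVP and the LUMO of partner A at -1.8 eV at B3LYP-D3(BJ)/def2-SVP. Partner B brings the HOMO of partner B at -8.5 eV at B3LYP-D3(BJ)/def2-SVP and the LUMO of partner B at -0.1 eV at B3LYP-D3(BJ)/def2-SVP. For the frontier orbitals, the gap from the HOMO of partner B to the LUMO of partner A at B3LYP-D3(BJ)/def2-SVP, 6.7 eV, is larger than the gap from the HOMO of partner A to the LUMO of partner B at B3LYP-D3(BJ)/def2-SVP, 6.3 eV.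

That leaves the energies, and we fix their terms before writing any down. Unless something else is named, an energy here is an electronic energy with zero-point energy at ωB97M-V/def2-TZVP on geometries from B3LYP-D3(BJ)/def2-SVP in the gas phase, and a barrier is counted from the complex of the two partners.

Across the whole step, the calculation gives a reaction energy of -42.6 kcal/mol in electronic energy with zero-point energy between the minima at the two ends of the path at ωB97M-V/def2-TZVP//B3LYP-D3(BJ)/def2-SVP in the gas phase.

What does it cost to distort each partner? The electronic distortion energy of partner A at B3LYP-D3(BJ)/def2-SVP in the gas phase, 13.4 kcal/mol, and that of partner B, 12.5 kcal/mol, are about the same. Against that cost stands an electronic interaction energy of -16.2 kcal/mol between the two distorted partners at the transition state at B3LYP-D3(BJ)/def2-SVP in the gas phase.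

The climb appears on our board in two forms. The first is a 9.8 kcal/mol barrier in electronic energy above the separated molecules at B3LYP-D3(BJ)/def2-SVP in the gas phase. The second is a 27.4 kcal/mol barrier in electronic energy with zero-point energy above the complex of the two partners at ωB97M-V/def2-TZVP//B3LYP-D3(BJ)/def2-SVP in the gas phase. The blind forecast of 21.0 kcal/mol for the barrier in electronic energy with zero-point energy above the complex of the two partners at ωB97M-V/def2-TZVP//B3LYP-D3(BJ)/def2-SVP in the gas phase came out 6.4 kcal/mol too low.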